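`[Pd:1](<-[P:4](C(C)(C)C)(C(C)(C)C)C(C)(C)C)([Br:2])[CH2:3][CH2:6]c1cn(c(c(c1C)[N+](=O)[O-])=O)Cc1ccc(cc1)F`

We begin at the metal: the methylene C3 sits on Pd1, and C6, one bond further out, carries a pyridone ring with nitro and methyl groups and a fluorobenzyl group on its nitrogen. We put the whole step on the board: `[Pd:1](<-[P:4](C(C)(C)C)(C(C)(C)C)C(C)(C)C)([Br:2])[CH2:3][CH2:6]c1cn(c(c(c1C)[N+](=O)[O-])=O)Cc1ccc(cc1)F>>[PdH:1]<-1(<-[P:4](C(C)(C)C)(C(C)(C)C)C(C)(C)C)([Br:2])<-[CH2:3]=[CH:6]1c1cn(Cc2ccc(cc2)F)c(=O)c(c1C)[N+](=O)[O-]` The step is a beta-hydride elimination at palladium. An arrow in the drawing marks a ligand atom that lends electrons to the metal, and neighbouring carbons with arrows are held side-on as one unit. The origin of structures and energies is OrbMol v2, which is a neural network potential. As drawn, Pd1-H6 forms, and C6-H6 breaks; C6 joins Pd1 as part of the bound alkene. At the start Pd1 carries tri-tert-butylphosphine and bromide. The drawing leaves it out, but at the start H6 and C6 are already held by Pd1, an agostic contact. On Pd1, C3 lies opposite P4 at the start and the former H6 opposite Br2 at the end; rearranged forms were not examined.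

The forecaster saw the drawing, the kind of step and a note on the starting form, and no number. It reasoned that the agostic contact had already prepaid much of the approach, with no ligand needing to leave and the huge phosphine keeping competitors away from the site. It judged that C3 opposite P4 set two strong donors against each other, and that the alkene taking that place, with H6 ending opposite weak bromide, would favour the product. Against this it weighed a carbon-hydrogen bond traded for a weaker metal-hydrogen bond and a modest alkene bond, though the electron-poor nitro-bearing ring helped the alkene accept back-donation. It added that the ring on C6 weakened the breaking bond a little. It therefore looked for a low barrier and an almost thermoneutral step, slightly uphill. At the top of the barrier it pictured Pd1-H6 almost fully formed and C6-H6 substantially stretched, reasoning that hydride transfer at palladium completes the metal-hydrogen contact early while the carbon-hydrogen separation keeps growing.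

Now we turn to the calculation and follow the travelling hydrogen first. In the starting form C6-H6 is 1.20 Å, at the top of the barrier 1.61 Å. The guess of 1.50 Å for C6-H6 at the transition state turned out 0.11 Å too short. At the top of the barrier Pd1-H6 is 1.56 Å, in the final form 1.51 Å. On Pd1-H6 in the transition state the forecaster gave 1.59 Å, which is 0.03 Å too long. Next we walk around the metal and along the chain. Pd1-C6 is 2.32 Å in the starting form and 2.25 Å at the top of the barrier. Pd1-C3 is 2.13 Å at the top of the barrier, against 2.01 Å in the starting form and 2.35 Å in the final form. In the starting form Pd1-P4 is 2.43 Å, at the top of the barrier 2.37 Å, in the final form 2.31 Å. Pd1-Br2 moves from 2.45 Å through 2.52 Å at the top of the barrier to 2.57 Å. In the starting form C3-C6 is 1.48 Å, at the top of the barrier 1.41 Å, in the final form 1.36 Å.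

We come to the energies. OrbMol v2 was fitted to ωB97M-V/def2-TZVPD, and a small network taught at this level on similar steps corrected its electronic energies. Electronic energies contain no zero-point energy, while a hydrogen moves in this step. The measure is gas-phase electronic energy, from the first minimum. The energies give us a 1.3 kcal/mol barrier. The barrier belongs to one initial conformer. The guess of 4.5 kcal/mol for the barrier turned out 3.2 kcal/mol too high. The step ends 5.7 kcal/mol below its start. The guess of 1.5 kcal/mol for the end minus the start came out 7.2 kcal/mol too high. One barrier of the step, forward or back, is near the error of the method.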